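Look at what sits on the reacting atoms in `FC(F)(F)[C:2]1=[C:4](C2CCC2)[C:7](=[O:10])[C:3](=[O:6])[O:1]1>>[O+:6]#[C-:3].FC(F)(F)[C:2](=[O:1])[C:4](C1CCC1)=[C:7]=[O:10]`. C2 carries the trifluoromethyl group and C4 the cyclobutyl group, while C7 and C3 bear the carbonyl oxygens O10 and O6. O1 links C3 to C2. The starting ring has five atoms. The step drawn here, read from left to right, is a loss of carbon monoxide from a furan-2,3-dione to an alpha-oxoketene.

Which bonds have to change? O1-C3 and C3-C7 break, so C3 leaves with O6 as carbon monoxide. O1-C2 rises to a double bond, C4-C2 drops to a single bond, C7-C4 rises to a double bond, and C3-O6 rises to a triple bond.

What would you predict from the structures alone? The forecaster reasoned that the trifluoromethyl group on C2 should make the O1-C3 bond easier to break. It expected the stability of the triple bond in carbon monoxide to pay for the broken single bonds, and it expected the lost cyclic conjugation and a twisted product to cost energy. It expected a barrier that elevated but not extreme temperatures could pass. The forecaster thought that the electronic energy alone should favour the closed ring, and it expected the trifluoromethyl group to push that balance further.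

Now you need a convention: energies are given in electronic energy at ωB97M-V/def2-TZVP//B3LYP-D3(BJ)/def2-SVP in the gas phase, unless something else is named, and a barrier is counted from the minimum at the reactant end of the path. So how high is the climb? The calculation gives a 28.2 kcal/mol barrier in electronic energy above the minimum at the reactant end of the path at ωB97M-V/def2-TZVP//B3LYP-D3(BJ)/def2-SVP in the gas phase. The blind forecast of 33.0 kcal/mol for the barrier in electronic energy above the minimum at the reactant end of the path at ωB97M-V/def2-TZVP//B3LYP-D3(BJ)/def2-SVP in the gas phase lies 4.8 kcal/mol over the calculated value.

That figure is one of several for the same saddle point, so let us walk through the kinds of energy. With zero-point energy you reach a 25.4 kcal/mol barrier in electronic energy with zero-point energy above the minimum at the reactant end of the path at ωB97M-V/def2-TZVP//B3LYP-D3(BJ)/def2-SVP in the gas phase. Enthalpy brings you to a 26.1 kcal/mol barrier in enthalpy above the minimum at the reactant end of the path at ωB97M-V/def2-TZVP//B3LYP-D3(BJ)/def2-SVP in the gas phase. The free energy of activation is the gap in free energy between the saddle point and the starting minimum, the quantity that enters a rate. Here you find a 24.1 kcal/mol barrier in free energy (harmonic, 1 atm) above the minimum at the reactant end of the path at ωB97M-V/def2-TZVP//B3LYP-D3(BJ)/def2-SVP in the gas phase. Treat the low modes differently and you have a 24.5 kcal/mol barrier in free energy (low modes after Grimme, 1 atm) above the minimum at the reactant end of the path at ωB97M-V/def2-TZVP//B3LYP-D3(BJ)/def2-SVP in the gas phase. And the standard state? The harmonic treatment then yields a 24.1 kcal/mol barrier in free energy (harmonic, 1 M) above the minimum at the reactant end of the path at ωB97M-V/def2-TZVP//B3LYP-D3(BJ)/def2-SVP in the gas phase. The treatment after Grimme yields a 24.5 kcal/mol barrier in free energy (low modes after Grimme, 1 M) above the minimum at the reactant end of the path at ωB97M-V/def2-TZVP//B3LYP-D3(BJ)/def2-SVP in the gas phase.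

What do other levels make of the same geometries? On the geometries optimised at B3LYP-D3(BJ)/def2-SVP, the saddle point's and those of the minima on both sides, the barrier in electronic energy above the minimum at the reactant end of the path in the gas phase comes to 28.6 kcal/mol at B3LYP-D3(BJ)/def2-SVP, 35.1 kcal/mol at PBE0-D3(BJ)/def2-SVP, 29.1 kcal/mol at ωB97X-D/6-311+G(d,p) and 28.2 kcal/mol at ωB97M-V/def2-TZVP. Now compare two of them with the level of the geometry. Going from B3LYP-D3(BJ)/def2-SVP to PBE0-D3(BJ)/def2-SVP//B3LYP-D3(BJ)/def2-SVP, in electronic energy in the gas phase, raises the barrier, counted from the minimum at the reactant end of the path, by 6.4 kcal/mol. Going from B3LYP-D3(BJ)/def2-SVP to ωB97X-D/6-311+G(d,p)//B3LYP-D3(BJ)/def2-SVP, in electronic energy in the gas phase, moves the barrier, counted from the minimum at the reactant end of the path, by 0.4 kcal/mol, which counts as about the same.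

Solvent comes last, with two solvents and two models each. Going from the gas phase to a conductor-like polarizable continuum model of acetonitrile at B3LYP-D3(BJ)/def2-SVP, in electronic energy, raises the barrier, counted from the minimum at the reactant end of the path, by 2.0 kcal/mol. With the second model, going from the gas phase to the SMD (solvation model based on density) continuum model of acetonitrile at B3LYP-D3(BJ)/def2-SVP, in electronic energy, raises the barrier, counted from the minimum at the reactant end of the path, by 3.3 kcal/mol. For the other solvent, going from the gas phase to a conductor-like polarizable continuum model of toluene at B3LYP-D3(BJ)/def2-SVP, in electronic energy, raises the barrier, counted from the minimum at the reactant end of the path, by 1.1 kcal/mol. Its second model completes the set: going from the gas phase to the SMD (solvation model based on density) continuum model of toluene at B3LYP-D3(BJ)/def2-SVP, in electronic energy, raises the barrier, counted from the minimum at the reactant end of the path, by 2.1 kcal/mol.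

Where does the step lead? The geometry's level assigns it a 17.1 kcal/mol reaction energy in electronic energy between the minima at the two ends of the path at B3LYP-D3(BJ)/def2-SVP in the gas phase. The step also has a 10.6 kcal/mol reaction energy in electronic energy between the minima at the two ends of the path at ωB97M-V/def2-TZVP//B3LYP-D3(BJ)/def2-SVP in the gas phase. The blind forecast of 6.0 kcal/mol for the reaction energy in electronic energy between the minima at the two ends of the path at ωB97M-V/def2-TZVP//B3LYP-D3(BJ)/def2-SVP in the gas phase lies 4.6 kcal/mol under the calculated value.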